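What does this step do to the atoms of its two molecules, and where does it stand in its class? The step as drawn is `O=c1o[cH:2][cH:1][cH:7][cH:6]1.CS[CH:4]=[CH2:9]>>CS[C@H:4]1[C@@H:6]2C(=O)O[C@@H:2]([CH:1]=[CH:7]2)[CH2:9]1`. The step drawn here, read from left to right, is a Diels-Alder reaction of a 2-pyrone with an alkene. The pyrone is a six-membered ring of five carbons and one oxygen, and the ester group lies within that ring. C2 is bonded to the ring oxygen and C6 to the carbonyl carbon, and each of the two bears one hydrogen. The other molecule is methyl vinyl sulfide: C4 bears the methylthio group and one hydrogen, and C9 is its methylene end. On the product side two new bonds stand: C6-C4 and C2-C9. C4-C9 drops to a single bond, C6-C7 drops to a single bond and C1-C2 drops to a single bond, while C7-C1 rises to a double bond. The product is one bicyclic molecule with C2 and C6 as bridgeheads. Three bridges of two atoms link them: the ester group, C1 with C7, and C4 with C9. The energies are electronic, in the gas phase; each reaction energy is taken between the separate, relaxed molecules of the two sides; only the level of the energy changes: the geometries are those of B3LYP-D3(BJ)/def2-SVP. This step's reaction energy is -16.8 kcal/mol at B3LYP/def2-SVP and -26.0 kcal/mol at B3LYP-D3(BJ)/def2-SVP; the shift is -9.2 kcal/mol. For this class (317 counted steps), the shift has a median of -10.4 kcal/mol, eight of ten from -12.2 kcal/mol to -8.8 kcal/mol; this step, one of those counted, lies inside that span. For a further step in this class, take 10.4 kcal/mol off the value at B3LYP/def2-SVP, and the result estimates its reaction energy at B3LYP-D3(BJ)/def2-SVP, usually to within 1.8 kcal/mol, that span's farthest reach from its median; the margin is on the shift between the two levels alone, not on how accurate either level is. On this step: -16.8 kcal/mol less 10.4 kcal/mol gives -27.2 kcal/mol, where B3LYP-D3(BJ)/def2-SVP gives -26.0 kcal/mol, a gap of 1.2 kcal/mol, inside the margin.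

How often such an estimate holds was counted on some computed cases of the class; for further cases it may hold less often.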